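Bonds to make and break, by label, in this step: `CC(=O)[N-:5][N+:6](C)=[CH2:4].OC[C:3]#[CH:9]>>CC(=O)[N:5]1[N:6](C)[CH2:4][C:3](CO)=[CH:9]1`. The step drawn here, read from left to right, is a 1,3-dipolar cycloaddition of an azomethine imine to an alkyne. Two bonds have to form, C4-C3 and N5-C9. Nothing is cut outright: C4-N6 drops to a single bond, and C3-C9 goes from a triple bond to a double bond.

Note to self: read the three-atom partner carefully. `CC(=O)[N-:5][N+:6](C)=[CH2:4]` is a chain of C4, N6 and N5. C4 is a methylene end, carrying two hydrogens and double-bonded to N6. N6 has the formal plus charge and carries a methyl group. N5 has the formal minus charge, is singly bonded to N6, and carries an acetyl group through its carbonyl carbon.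

The other partner, `OC[C:3]#[CH:9]`, is a terminal alkyne. C9 is the alkyne end and carries one hydrogen. C3 is the inner alkyne carbon and carries a hydroxymethyl group. The hydroxyl oxygen has no bond change in the step as drawn, and neither do the acetyl and methyl groups of the other partner.

Watch the pairing when redrawing this: the methylene end C4 bonds to the substituted alkyne carbon C3, and the acetyl-bearing nitrogen N5 bonds to the alkyne end C9.

The product `CC(=O)[N:5]1[N:6](C)[CH2:4][C:3](CO)=[CH:9]1` has a new five-membered ring closed by those two bonds, with no formal charges left. Its one carbon-carbon double bond, C3-C9, has the hydroxymethyl group at C3 and the hydrogen at C9.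

Barriers from the separated molecules, in electronic energy, in the gas phase, on geometries optimised at B3LYP-D3(BJ)/def2-SVP. From M06-2X/def2-TZVP to ωB97M-V/def2-TZVP this step's barrier goes from 12.5 kcal/mol to 12.1 kcal/mol: by -0.4 kcal/mol. Its class, 53 steps computed alike, has a median of -0.8 kcal/mol for that change, with eight of ten from -1.3 kcal/mol to -0.4 kcal/mol: this step lies at the upper edge of that span. The barrier at M06-2X/def2-TZVP with the class's median added came within 0.5 kcal/mol of the barrier at ωB97M-V/def2-TZVP in eight of ten or more of these steps: allow for as much on a next step of the class. For this step the sum is 11.7 kcal/mol and the barrier at ωB97M-V/def2-TZVP 12.1 kcal/mol: 0.4 kcal/mol apart, within the allowance.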